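`[F:7][C:1][F:4].COc1ccccc1C(C)(C)[C:6]#[CH:9]`

What has to be made and broken between C1, C6 and C9 in `[F:7][C:1][F:4].COc1ccccc1C(C)(C)[C:6]#[CH:9]>>COc1ccccc1C(C)(C)[C:6]1=[CH:9][C@:1]1([F:7])[F:4]`? As drawn, from left to right, this step is an addition of a singlet carbene to an alkyne (a cyclopropene forms).

C1-C9 and C1-C6 are the two bonds that form. C9-C6 drops to a double bond. Of the bonds drawn in the two reactants, none breaks: every atom that enters the step stays in the product.

What is the carbene partner? It is difluorocarbene, `[F:7][C:1][F:4]`. Its carbon, C1, has two neighbours, F7 and F4, and bears no hydrogen. F7-C1 and C1-F4 are drawn as single bonds on both sides of the arrow. In the reactants, C1 has no bond to C6 or to C9.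

What is the other partner? `[CH:9]#[C:6]C(C)(C)c1ccccc1OC` is a terminal alkyne, with C6 and C9 as its two triple-bonded carbons. C9 stands at the end of the chain and bears one hydrogen. C6 bears a quaternary carbon, and that carbon carries two methyl groups and a benzene ring. On the benzene ring, a methoxy group stands on the carbon next to the one that holds the quaternary carbon. The two ends of the alkyne are therefore different: a hydrogen on one, a fully substituted carbon on the other.

What is new in the product? A three-membered ring of C1, C6 and C9, with its double bond between C6 and C9. C1 is the saturated ring carbon and bears F7 and F4; C9 bears its hydrogen, and C6 bears the quaternary carbon.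

Barriers from the separated molecules, in electronic energy, in the gas phase, on geometries optimised at B3LYP-D3(BJ)/def2-SVP. The barrier of this step: 9.2 kcal/mol at M06-2X/def2-TZVP; 10.8 kcal/mol at ωB97M-V/def2-TZVP; the move, +1.6 kcal/mol. Over 35 steps of the class, computed alike, that change has a median of +1.6 kcal/mol; its middle eight tenths run from +1.0 kcal/mol to +1.9 kcal/mol: this step lies inside that span. A next step of this class computed alike: its barrier at M06-2X/def2-TZVP plus the class's median, give or take 0.6 kcal/mol, is what to expect at ωB97M-V/def2-TZVP: it held in eight of ten or more of these steps. For this step the sum is 10.8 kcal/mol and the barrier at ωB97M-V/def2-TZVP 10.8 kcal/mol: 0.0 kcal/mol apart, within the allowance; without the median added the miss is 1.6 kcal/mol; this step is itself among the 35 steps counted.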